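Start with the ring of atoms in which the bonds change, and read the reaction as drawn to find it: `Oc1ccc(/[CH:4]=[CH:7]/[O:8][CH2:6][CH:5]=[CH2:1])cc1>>Oc1ccc([C@@H:4]([CH2:1][CH:5]=[CH2:6])[CH:7]=[O:8])cc1`. What do you see on the left? You see an aryl ring with a hydroxy group para to a side chain. Walk along that chain: C4 is doubly bonded to C7, C7 is bonded to O8, O8 to C6, C6 to C5, and C5 is doubly bonded to C1. So the chain holds two carbon-carbon double bonds, one on each side of the oxygen, and C4 and C1 are the two ends of the stretch you have just walked. What happens when those ends meet? At the transition state the atoms C4, C7, O8, C6, C5 and C1 form a ring of six atoms, and the shape of that ring is a boat.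

Which bonds change in it? C4-C1 forms, a new carbon-carbon bond between the carbon that carries the aryl ring and the methylene end of the chain. O8-C6 breaks, so the three-carbon unit leaves the oxygen. C7-O8 rises to a double bond, and C4-C7 drops to a single bond. C6-C5 rises to a double bond, and C5-C1 drops to a single bond.

What stands on the right, then? C7 and O8 are now an aldehyde group on C4. C4 bears four different groups: a hydrogen, the aryl ring, that aldehyde group and C1. The three-carbon unit is attached through C1 and ends in C6 as a methylene end, so it has swapped the end by which it is attached. The hydroxy group and the aryl ring appear unchanged on both sides.

How high is the barrier to this rearrangement? Energies are electronic, at B3LYP-D3(BJ)/def2-SVP; the barrier is counted from the minimum at the reactant end of the path; each number in a solvent rests on single points at the gas-phase geometries and is set against the gas phase; 0.5 kcal/mol or less counts as about the same. The calculation gives this step a barrier of 28.9 kcal/mol in the gas phase. For acetonitrile, the conductor-like model lowers the barrier by 1.1 kcal/mol; SMD lowers it by 0.6 kcal/mol. For toluene, the conductor-like model lowers the barrier by 0.6 kcal/mol; SMD lowers it by 0.4 kcal/mol: the second counts as about the same as in the gas phase. Between the two solvents in the conductor-like model the barrier differs by 0.5 kcal/mol, which counts as about the same. By charge is meant the IAO charge. The labelled atoms are C1, C4, C5, C6, C7 and O8 of the chain as drawn: at them C4-C1 forms, O8-C6 breaks, C7-O8 and C6-C5 rise to double bonds, and C4-C7 and C5-C1 drop to single bonds. The labelled atoms bear 0.20 e more charge, whatever its sign, at the transition state than at the reactant end of the path. Take 100 steps computed alike whose labelled atoms bear over 0.10 e more charge, signs aside, at the transition state: acetonitrile in the conductor-like model lowers the barrier in 73 of them, leaves it about the same in 20 and raises it in 7; this step is among the 73 with the lower barrier; in SMD acetonitrile lowers this step's barrier.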